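`COC(=O)C[C:3]#[N+:4][S-:9].C/[N:7]=[CH:5]/CC(F)(F)F`

On the left, C3 of `COC(=O)C[C:3]#[N+:4][S-:9]` carries a methylene group that leads on to a methyl ester, and beyond C3 come N4 and S9, with a formal plus charge on N4 and a formal minus charge on S9. In the partner `C/[N:7]=[CH:5]/CC(F)(F)F`, N7 carries a methyl group, while C5 carries one hydrogen and a methylene group that leads on to a trifluoromethyl group. On the right stands the single molecule `COC(=O)C[C:3]1=[N:4][S:9][N:7](C)[C@@H:5]1CC(F)(F)F`. As drawn, from left to right, this step is a 1,3-dipolar cycloaddition of a nitrile sulfide to an imine. This way round is one of two ways in which these two partners could add; calculation alone does not settle which way such partners take in an experiment.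

Two bonds form. C3-C5 is the new bond from the end carbon of the nitrile sulfide to the imine carbon, and S9-N7 is the new bond from the sulfur to the imine nitrogen. No bond is gone altogether. C3-N4 is drawn as a triple bond on the left and as a double bond on the right, and C5-N7 drops to a single bond. The product is a neutral molecule with a five-membered ring made of two carbons, two nitrogens and one sulfur. The formal charges on N4 and S9 have no counterpart on the product side. S9 has two single bonds, one to each ring nitrogen, and carries nothing else. N7 has three single bonds, to S9, to C5 and to its methyl group. C5 has four different neighbours: hydrogen, its methylene group, C3 and N7. It is a stereocentre, drawn with one configuration.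

By reaction energy is meant the difference between the separate, relaxed molecules of the two sides; electronic energies in the gas phase are used throughout; one set of geometries, optimised at B3LYP-D3(BJ)/def2-SVP, serves both levels. This step's reaction energy reads -32.1 kcal/mol at B3LYP-D3(BJ)/def2-SVP and -40.3 kcal/mol at ωB97M-V/def2-TZVP, a shift of -8.2 kcal/mol. In this class, with 71 steps counted, the shift has a median of -5.4 kcal/mol, eight of ten from -6.6 kcal/mol to -4.4 kcal/mol; this step is not among those counted; it lies under that span. Given a further step of the class, the reaction energy at ωB97M-V/def2-TZVP is estimated as the one at B3LYP-D3(BJ)/def2-SVP less 5.4 kcal/mol, allowing 1.2 kcal/mol, as far as that span reaches from the median; such a margin covers the move from one level to the other and says nothing of the error left at the second. This step by the rule: -32.1 kcal/mol less 5.4 kcal/mol comes to -37.5 kcal/mol; the value computed at ωB97M-V/def2-TZVP is -40.3 kcal/mol; the two values lie 2.8 kcal/mol apart, outside the margin; the rule aside, 8.2 kcal/mol separates the value at B3LYP-D3(BJ)/def2-SVP from the value at ωB97M-V/def2-TZVP.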